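Note to self, reading the drawing first: `CCS/[CH:4]=[CH:5]/[CH:7]=[CH2:9].CO/[CH:8]=[CH:6]/C#N>>CCS[C@@H:4]1[CH:5]=[CH:7][CH2:9][C@H:6](C#N)[C@H:8]1OC`. In the left-hand molecule, C4 carries the ethylthio group and stands at one end of the chain C4, C5, C7, C9. C5 and C7 carry only hydrogen, and C9 is a bare methylene end. In the second molecule, C8 carries the methoxy group and C6 the cyano group, with a double bond between these two carbons.

Two bonds form, C9-C6 and C4-C8, and they close a six-membered ring in the product. C7-C5 rises to a double bond, while C9-C7, C5-C4 and C6-C8 each drop to a single bond. On that ring, the carbons with the ethylthio, methoxy and cyano groups stand in a row: C4, C8, C6. As drawn, from left to right, this step is a Diels-Alder reaction.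

The saddle point and the minima on both sides were optimised at B3LYP-D3(BJ)/def2-SVP in the gas phase, and every other level here is a single point on those geometries. At the saddle point the reacting atoms form a ring of six atoms, and the transition state is endo, with the cyano group as the reference group. What barrier does it have at the level of its geometry? What do the other levels give on those geometries? How far from the first number does each one stand?

The setting, unless another is named: electronic energy, B3LYP-D3(BJ)/def2-SVP, the gas phase, with a barrier measured from the separated molecules. The calculation finds a barrier of 19.2 kcal/mol above the separated molecules, in electronic energy at B3LYP-D3(BJ)/def2-SVP in the gas phase.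

Now the single points, one functional after another, one basis set after another. The first of them comes out at a barrier of 31.0 kcal/mol above the separated molecules, in electronic energy at B3LYP/6-31G(d)//B3LYP-D3(BJ)/def2-SVP in the gas phase. The next two share a functional, and the first of this pair has a barrier of 21.7 kcal/mol above the separated molecules, in electronic energy at M06-2X/6-31G(d)//B3LYP-D3(BJ)/def2-SVP in the gas phase. Its partner, with the other basis set, has a barrier of 25.2 kcal/mol above the separated molecules, in electronic energy at M06-2X/def2-TZVP//B3LYP-D3(BJ)/def2-SVP in the gas phase. Then comes a barrier of 17.2 kcal/mol above the separated molecules, in electronic energy at PBE0-D3(BJ)/def2-SVP//B3LYP-D3(BJ)/def2-SVP in the gas phase. Last stands a barrier of 23.1 kcal/mol above the separated molecules, in electronic energy at ωB97X-D/def2-SVP//B3LYP-D3(BJ)/def2-SVP in the gas phase.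

Now the two ends of the path, in the same order. Where the geometries were found, the step has a reaction energy of -36.2 kcal/mol between the separate, relaxed molecules of the two sides, in electronic energy at B3LYP-D3(BJ)/def2-SVP in the gas phase. The first single point has a reaction energy of -26.0 kcal/mol between the separate, relaxed molecules of the two sides, in electronic energy at B3LYP/6-31G(d)//B3LYP-D3(BJ)/def2-SVP in the gas phase. Next comes a reaction energy of -43.1 kcal/mol between the separate, relaxed molecules of the two sides, in electronic energy at M06-2X/6-31G(d)//B3LYP-D3(BJ)/def2-SVP in the gas phase. Its partner has a reaction energy of -35.9 kcal/mol between the separate, relaxed molecules of the two sides, in electronic energy at M06-2X/def2-TZVP//B3LYP-D3(BJ)/def2-SVP in the gas phase. Then there is a reaction energy of -45.2 kcal/mol between the separate, relaxed molecules of the two sides, in electronic energy at PBE0-D3(BJ)/def2-SVP//B3LYP-D3(BJ)/def2-SVP in the gas phase. The last entry is a reaction energy of -43.9 kcal/mol between the separate, relaxed molecules of the two sides, in electronic energy at ωB97X-D/def2-SVP//B3LYP-D3(BJ)/def2-SVP in the gas phase.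

Back to the saddle point, for the distance of each barrier from the first number, again in that order. To begin, going from B3LYP-D3(BJ)/def2-SVP to B3LYP/6-31G(d)//B3LYP-D3(BJ)/def2-SVP, in electronic energy in the gas phase, raises the barrier, counted from the separated molecules, by 11.8 kcal/mol. For the next one, going from B3LYP-D3(BJ)/def2-SVP to M06-2X/6-31G(d)//B3LYP-D3(BJ)/def2-SVP, in electronic energy in the gas phase, raises the barrier, counted from the separated molecules, by 2.5 kcal/mol. With the other basis set, going from B3LYP-D3(BJ)/def2-SVP to M06-2X/def2-TZVP//B3LYP-D3(BJ)/def2-SVP, in electronic energy in the gas phase, raises the barrier, counted from the separated molecules, by 6.0 kcal/mol. Then, going from B3LYP-D3(BJ)/def2-SVP to PBE0-D3(BJ)/def2-SVP//B3LYP-D3(BJ)/def2-SVP, in electronic energy in the gas phase, lowers the barrier, counted from the separated molecules, by 2.0 kcal/mol. Finally, going from B3LYP-D3(BJ)/def2-SVP to ωB97X-D/def2-SVP//B3LYP-D3(BJ)/def2-SVP, in electronic energy in the gas phase, raises the barrier, counted from the separated molecules, by 3.9 kcal/mol.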